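Start with what sits on the reacting atoms in the step in front of you: `FC(F)(F)c1cccc([CH2:8][C:5][Cl:1])c1>>FC(F)(F)c1cccc(/[CH:8]=[CH:5]\[Cl:1])c1`. The step drawn here, read from left to right, is a 1,2-shift of hydrogen in a singlet carbene. Which atoms are you watching on the left? They are C5 and C8, the two carbons of the side chain. C5 is the carbene carbon: as drawn it has two neighbours, C8 and Cl1, and it bears no hydrogen. C8 is a methylene carbon, with four neighbours: H8, a second hydrogen that has no label, C5 and a carbon of the benzene ring. What else stands on that ring? A trifluoromethyl group, meta to the side chain. It sits on neither reacting atom, and the drawing leaves both the group and the ring unchanged from left to right. No atom carries a formal charge on either side. The two structures are isomers: one molecule on each side, the same atoms, different bonds.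

Which bonds change, then? H8-C5 forms. H8-C8 breaks. That is one bond formed and one broken, and the hydrogen H8 is shared by both. C8-C5, drawn as a single bond on the left, rises to a double bond. And the chlorine? Cl1 is bonded to C5 on both sides as drawn. What is new on the right is the carbon-carbon double bond: C8 now bears the ring and the unnamed hydrogen, and C5 bears Cl1 and the former H8. The drawing gives that double bond as the cis form, with the ring and Cl1 on the same side.

On geometries from B3LYP-D3(BJ)/def2-SVP throughout: electronic energies in the gas phase, with barriers from the reactant at its lowest located minimum. +0.5 kcal/mol: by so much this step's barrier moves from B3LYP/def2-SVP, 9.7 kcal/mol, to B3LYP-D3(BJ)/def2-SVP, 10.2 kcal/mol. Its class, 117 steps computed alike, has a median of +0.3 kcal/mol for that change, with eight of ten from 0.0 kcal/mol to +1.3 kcal/mol: this step lies inside that span. A small median move, +0.3 kcal/mol: what counts on a next step of this class computed alike is the allowance, 1.0 kcal/mol around the barrier at B3LYP/def2-SVP with the median added: it held in eight of ten or more of these steps. On this step itself 9.7 kcal/mol with the median added gives 10.0 kcal/mol, 0.2 kcal/mol from the 10.2 kcal/mol at B3LYP-D3(BJ)/def2-SVP: within that allowance; without the median added the miss is 0.5 kcal/mol; this step is itself among the 117 steps counted.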